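`COC(=O)[N-:3]/[N+:5](C)=[N:7]/C.FC[C:8]#[CH:6]`

Two bonds have to be made, N7-C6 and N3-C8, and the drawing marks none as broken outright. That drawing deserves a close reading: `COC(=O)[N-:3]/[N+:5](C)=[N:7]/C.FC[C:8]#[CH:6]>>COC(=O)[N:3]1[N:5](C)[N:7](C)[CH:6]=[C:8]1CF`. N7-N5 drops to a single bond, shown double on the left and single on the right. C6-C8 stands triple on the left and double on the right. As drawn, from left to right, this step is a 1,3-dipolar cycloaddition of an azimine to an alkyne. N3 carries the ester group and the formal negative charge. N5 carries a methyl group and the formal positive charge, and N7 carries another methyl group. C6 bears only a hydrogen, while C8 bears the fluoromethyl group. Read off the right-hand side, N7 ends up bonded to C6 and N3 to C8, so the fluoromethyl group sits on the ring carbon next to the nitrogen with the ester group. The product, `COC(=O)N1C(CF)=CN(C)N1C`, holds a ring of five atoms, three nitrogens in a row and two carbons.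

A drawing gives connections and nothing else; every length and every energy has to come from the calculation. Terms come ahead of numbers: energies are given in electronic energy at B3LYP-D3(BJ)/def2-SVP in the gas phase, unless something else is named, and a barrier is counted from the complex of the two partners. Bond orders need the same care: the bond orders are of Wiberg's kind, in the IAO basis and the charges are IAO charges.

The pairs to check are N7 with C6 and N3 with C8. How far apart do these atoms stand at the opening of the stretch in which the bonds change? 1% into the stretch of the path in which the bonds change, the electronic energy at B3LYP-D3(BJ)/def2-SVP in the gas phase stands at 6.3 kcal/mol above the complex of the two partners; N7-C6 is 2.59 Å long (bond order 0.06), N3-C8 is 2.65 Å long (0.05).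

Where, then, does the transition state lie? The transition state lies at 44% of the stretch of the path in which the bonds change. How high is that point? In the calculation the climb comes out as a barrier in electronic energy above the complex of the two partners at B3LYP-D3(BJ)/def2-SVP in the gas phase that comes to 13.9 kcal/mol. Beside it stands a barrier in electronic energy above the complex of the two partners at ωB97M-V/def2-TZVP//B3LYP-D3(BJ)/def2-SVP in the gas phase that comes to 18.2 kcal/mol. How much of the change in bond order have N7-C6 and N3-C8 made at that point? The two forming bonds have made 31% of their change in bond order at the transition state, on average: by that measure (under 40% early, over 60% late) it is early; where it lies on the way, in per cent of the stretch, is another measure. Along the path the bonds change in one stage.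

And how long are N7-C6 and N3-C8 on the other side of the saddle point? 50% into the stretch of the path in which the bonds change, the electronic energy at B3LYP-D3(BJ)/def2-SVP in the gas phase stands at 13.4 kcal/mol above the complex of the two partners; N7-C6 is 1.95 Å long (bond order 0.49), N3-C8 is 2.19 Å long (0.33). One last check: the point at 50% of that stretch is not the path's end: its energy stands 64.0 kcal/mol above the minimum at the product end of the path. The step carries a -50.6 kcal/mol reaction energy in electronic energy between the minima at the two ends of the path at B3LYP-D3(BJ)/def2-SVP in the gas phase.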